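Take the reaction as drawn, and start with the groups that sit on its reacting atoms: `CC(=O)OC[C:6]1=[CH:4][C:8](=O)[C:2]1(C)C>>CC(=O)OC[C:6]([CH:4]=[C:8]=O)=[C:2](C)C`. As drawn, from left to right, this step is an electrocyclic ring opening of a cyclobutenone to a vinylketene.

What does the left-hand structure carry? Its ring has four carbon atoms, C2, C4, C6 and C8. C8 is the carbonyl carbon, double-bonded to its oxygen. C2, next to it, bears two methyl groups and no hydrogen, and it is bonded to both C8 and C6. C6 bears the side chain: a methylene group, joined through oxygen to the acetyl group of an acetate ester. C4 bears one hydrogen, and the one carbon-carbon double bond of the ring is C4-C6. So each ring atom has a different set of neighbours, and the carbonyl carbon C8 stands between C4 and the dimethyl-bearing C2.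

Which bond is lost? C8-C2 breaks, and that is the single bond between the carbonyl carbon and the carbon with the two methyl groups, so the ring opens. What happens to the other ring bonds? C8-C4 rises to a double bond, C6-C2 rises to a double bond, and C4-C6 drops to a single bond. Does any hydrogen shift? No: C4 bears its hydrogen on both sides, and the acetate ester is drawn unchanged on both sides.

What is new on the right? The chain is open and ends in a ketene: C8 now bears only its oxygen and C4, with a double bond to each. C2 now bears its two methyl groups and a double bond to C6.

Both barriers count from the reactant at its lowest located minimum, at B3LYP-D3(BJ)/def2-SVP in the gas phase, with geometries and harmonic frequencies of that level; in this class one molecule passes through the saddle point. Vibrations keep half a quantum each even at absolute zero: the zero-point energy; its change on the way to the saddle point goes into the barrier. The barrier goes from 27.5 kcal/mol in electronic energy to 25.6 kcal/mol with zero-point energy: by -1.9 kcal/mol. 606 reactions counted for the class: a median correction of -1.7 kcal/mol, four in five between -1.9 kcal/mol and -1.5 kcal/mol. A margin of 0.2 kcal/mol around the electronic barrier less 1.7 kcal/mol took in at least four in five of these reactions: keep it for a further reaction. Here: 27.5 kcal/mol less 1.7 kcal/mol leaves 25.8 kcal/mol, against 25.6 kcal/mol computed: 0.2 kcal/mol apart, inside the margin.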